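Start with what sits on the reacting atoms in this reaction, `C/[N:4]=[CH:7]/[CH:5]=[CH:9]\[O:6][Si:8](C)(C)c1ccoc1>>C[N:4](/[CH:7]=[CH:5]\[CH:9]=[O:6])[Si:8](C)(C)c1ccoc1`: Si8 carries two methyl groups and a furan ring, bound through a ring carbon that has no bond to the ring oxygen, and N4 carries a methyl group. As drawn, from left to right, this step is a 1,5-shift of a silyl group from oxygen to nitrogen.

What is the reactant, then? You have an open chain with a silyl ether at one end and an imine at the other. O6 is bonded to Si8 and to C9. C9 is double-bonded to C5, and each of these two carbons bears one hydrogen. C5 is singly bonded to C7, which also bears one hydrogen, and C7 is double-bonded to N4. So N4 has two neighbours, its methyl carbon and C7. Read along the chain from N4 to O6 and you pass five atoms, with bonds that alternate: double, single, double, single.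

Which bonds have to change? One bond forms, N4-Si8, and one breaks, O6-Si8. Si8 bears four groups on both sides of the arrow, and N4 takes the place of O6 among them. Along the chain, C7-C5 rises to a double bond, C9-O6 rises to a double bond, N4-C7 drops to a single bond, and C5-C9 drops to a single bond. Is any ring made or broken? None is: the furan ring is the one ring on either side, and none of its bonds changes.

What is new in the product? N4 now bears three groups: its methyl group, C7 and the silyl group. O6 is now the oxygen of an aldehyde group at C9.

Electronic energies in the gas phase, barriers from the reactant at its lowest located minimum; both levels on geometries from B3LYP-D3(BJ)/def2-SVP. 7.6 kcal/mol at B3LYP-D3(BJ)/def2-SVP, 8.7 kcal/mol at B3LYP-D3(BJ)/def2-TZVP: this step's barrier moves by +1.1 kcal/mol between the two. That move has a median of +1.1 kcal/mol in its class (46 steps computed alike) and runs from +0.7 kcal/mol to +2.3 kcal/mol in eight of ten: this step lies inside that span. Add the class's median to a barrier at B3LYP-D3(BJ)/def2-SVP: in eight of ten or more of these steps the sum lay within 1.2 kcal/mol of the barrier at B3LYP-D3(BJ)/def2-TZVP; on a next step of the class allow for as much. For this step the sum is 8.7 kcal/mol and the barrier at B3LYP-D3(BJ)/def2-TZVP 8.7 kcal/mol: 0.0 kcal/mol apart, within the allowance; taken as it is, the barrier at B3LYP-D3(BJ)/def2-SVP misses that at B3LYP-D3(BJ)/def2-TZVP by 1.1 kcal/mol; this step is itself among the 46 steps counted.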